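The ring of atoms in which the bonds change can be traced on the reaction as drawn, `FC(F)(F)[CH2:7][CH2:9][O:4][CH:5]=[O:1]>>[OH:1][CH:5]=[O:4].FC(F)(F)[CH:7]=[CH2:9]`. The step drawn here, read from left to right, is an ester pyrolysis (syn elimination of an acid from a carboxylic or carbonic ester). The species on the left, `[O:1]=[CH:5][O:4][CH2:9][CH2:7]C(F)(F)F`, is a trifluoropropyl formate; the right-hand side holds two molecules, formic acid, `[O:4]=[CH:5][OH:1]`, and trifluoropropene, `[CH2:9]=[CH:7]C(F)(F)F`. In the ester, C5 is the formyl carbon: it carries one hydrogen, a double bond to O1 and a single bond to O4. The oxygen O4 links C5 to C9. C9 is a methylene carbon, with two hydrogens, and it is bonded to C7. C7 carries two hydrogens as well, and H7 is one of them. The remaining neighbour of C7 is the trifluoromethyl group. That group therefore stands directly on the carbon that gives up H7, and one bond away from C9, the carbon that carries the ester oxygen. C5 and C9 bear no substituent beyond the hydrogens already named.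

At the saddle point the reacting atoms form a ring of six: H7, O1, C5, O4, C9 and C7, closed by H7 between C7 and O1. Three of the ring's bonds form or break. The H7-O1 bond forms, H7-C7 breaks, and C9-O4 breaks: one new bond and two lost. The other three bonds of the ring change their order. C7-C9 rises to a double bond, O4-C5 rises to a double bond, and C5-O1 drops to a single bond. The drawn structures give the list of these changes and say nothing about their timing.

The two oxygens exchange their roles in the acid. O1, the carbonyl oxygen of the ester, ends as the hydroxyl oxygen of formic acid and carries H7. O4, the oxygen that linked the formyl group to the chain, ends as the carbonyl oxygen. C5 stays bonded to both oxygens and keeps its hydrogen. On the alkene side, C7 keeps the trifluoromethyl group and one hydrogen, and C9 keeps its two hydrogens.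

How far a bond has come means the share that it has made of its change in Wiberg bond order between the path's two ends; energies are electronic, at B3LYP-D3(BJ)/def2-SVP, in the gas phase, counted from the minimum at the reactant end of the path. The barrier comes to 47.7 kcal/mol, the reaction energy to +17.4 kcal/mol. The saddle point has H7-O1 at 1.20 Å (bond order 0.45), H7-C7 at 1.42 Å (bond order 0.38) and C9-O4 at 1.88 Å (bond order 0.46). 55%: so far, on the mean, the three forming and breaking bonds have come at the saddle point; over 54 steps of the class, computed alike, the median is 53%, and the middle eight tenths run from 50% to 55%: this step lies at the upper edge of that span, within a point of its end. Of these steps the half with a reaction energy of +9.6 kcal/mol or under has its saddle points at a median of 52%, the other half at 54%: 2 points apart, the less uphill half the less far along, but step by step the tie is weak (a correlation of +0.35 between reaction energy and progress; under +0.50): in this class the two halves do not part clearly; this step is of the more uphill half. Its class beside two others computed alike, in the order of their median reaction energies; each gives that median and the median of how far the bonds have come at the saddle points: 166 steps of the kind an intramolecular Diels-Alder reaction: -36.3 kcal/mol, 35%; 657 steps of the kind a 1,3-dipolar cycloaddition of a diazo compound to an alkene: -23.3 kcal/mol, 34%; this step's own class, 54 steps: +9.6 kcal/mol, 53%. A next step of this step's class has 3 points to allow for around the class's median: eight of ten or more of its steps keep within that. At the more reliable ωB97M-V/def2-TZVP the median reaction energy for the 1,3-dipolar cycloaddition of a diazo compound to an alkene would be about -31 kcal/mol in place of -23.3 kcal/mol.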